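`Fc1ccc([N:1]=[N+:2]=[N-:5])cc1.NC(=O)[CH:9]=[CH2:8]`

What has to be made and broken, bond by bond, among atoms N1, N2, N5, C8 and C9 in `Fc1ccc([N:1]=[N+:2]=[N-:5])cc1.NC(=O)[CH:9]=[CH2:8]>>NC(=O)[C@H:9]1[N:1](c2ccc(F)cc2)[N:2]=[N:5][CH2:8]1`?

The step drawn here, read from left to right, is a 1,3-dipolar cycloaddition of an azide to an alkene.

Start with the list of bonds. Two bonds form, N1-C9 and N5-C8, and each joins an atom of the azide to an atom of the alkene. N1-N2 drops to a single bond, and C9-C8 drops to a single bond. The link between N2 and N5 is drawn double on both sides of the arrow. No bond among these atoms breaks outright: every atom stays attached to the neighbours it came with.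

Now take the two molecules in turn. One of them, `[N-:5]=[N+:2]=[N:1]c1ccc(F)cc1`, is an aryl azide, and its chain of three nitrogens runs N1, N2, N5. N1 carries the benzene ring, and a fluorine stands para to it on that ring. N2, in the middle of the chain, bears the formal positive charge, and N5, at the end of the chain, bears the formal negative charge.

The other molecule, `[CH2:8]=[CH:9]C(N)=O`, is acrylamide, and its double bond joins C9 to C8. C9 carries one hydrogen and the primary amide group, attached through the carbonyl carbon. C8 is a methylene end with two hydrogens.

As drawn, N1, with its aryl group, goes to C9, with its amide group, and N5 goes to the methylene end C8.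

What is new in the product, `NC(=O)[C@@H:9]1[CH2:8][N:5]=[N:2][N:1]1c1ccc(F)cc1`, is a five-membered ring of N1, N2, N5, C8 and C9. The formal charges are gone, and C9 is a stereocentre, drawn as one configuration.

Geometries from B3LYP-D3(BJ)/def2-SVP; on them electronic energies in the gas phase, barriers from the separated molecules.

20.0 kcal/mol at M06-2X/def2-TZVP, 17.8 kcal/mol at ωB97M-V/def2-TZVP: this step's barrier moves by -2.2 kcal/mol between the two.

Among the 443 steps of its class computed alike the median move is -2.4 kcal/mol; between -2.7 kcal/mol and -1.9 kcal/mol lie eight of ten: this step lies inside that span.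

Add the class's median to a barrier at M06-2X/def2-TZVP: in eight of ten or more of these steps the sum lay within 0.5 kcal/mol of the barrier at ωB97M-V/def2-TZVP; on a next step of the class allow for as much.

On this step itself 20.0 kcal/mol with the median added gives 17.6 kcal/mol, 0.2 kcal/mol from the 17.8 kcal/mol at ωB97M-V/def2-TZVP: within that allowance.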